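A: Start with the reactant as drawn, `C=C([C:2](N)=[C:4]=[CH2:3])[NH:1]C`. N1 is a secondary amine nitrogen: it bears a methyl group and a hydrogen, and it sits on a carbon that also carries a terminal methylene. That carbon is joined to C2. C2 bears a free amino group and is doubly bonded to C4, and C4 is doubly bonded to the methylene C3.

B: And the product?

A: The product is `C=C1[C-:2](N)[C:4](=[CH2:3])[NH+:1]1C`. N1-C4 forms, and nothing breaks. The ring counts four atoms: N1, the carbon with the methylene, C2 and C4. As drawn, N1 ends with a positive formal charge and C2 with a negative one.

B: C4-C2 then drops to a single bond in the drawing. What would one make of this from the structures alone?

A: A forecaster who saw only the structures reasoned that the lone pair of the amine nitrogen attacks the middle carbon of the allene. It reasoned that the electrons of the neighbouring double bond would be pushed onto the carbon with the amino group. The forecaster thought that a small ring and a separation of charge with no medium around it should both be costly. The climb was therefore expected to be a tall one.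

B: And the place of the saddle point?

A: The forecaster judged that the neutral reactant should lie below the charged ring, and that the saddle point should therefore come late. Since a single bond forms, it reasoned that the shift of charge would go along with it continuously, and that the path should run in one stage.

B: Then let us walk the path. State the conventions.

A: For the energies, barriers are counted from the minimum at the reactant end of the path; unless something else is named they are given in electronic energy, in the gas phase, at B3LYP-D3(BJ)/def2-SVP. For the bonds, the bond orders are of Wiberg's kind, in the IAO basis.

B: Where do N1 and C4 stand at the start of the stretch?

A: Across the ring that is to close, 2% into the stretch of the path in which the bonds change, the electronic energy at B3LYP-D3(BJ)/def2-SVP in the gas phase stands at 15.6 kcal/mol above the minimum at the reactant end of the path; N1-C4 is 2.32 Å long (bond order 0.06).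

B: Next I would look for the top. Where is it?

A: By the calculation, the transition state comes at 73% of the stretch of the path in which the bonds change. On the position: the blind forecast that the transition state would be late holds: judged by how far the bond changes have come, the transition state is late.

B: How high is it?

A: The calculation gives a 38.0 kcal/mol barrier in electronic energy above the minimum at the reactant end of the path at B3LYP-D3(BJ)/def2-SVP in the gas phase. Beside it stands a 39.4 kcal/mol barrier in electronic energy above the minimum at the reactant end of the path at ωB97M-V/def2-TZVP//B3LYP-D3(BJ)/def2-SVP in the gas phase.

B: And the verdict on the height?

A: On the barrier: the blind forecast of 38.0 kcal/mol for the barrier in electronic energy above the minimum at the reactant end of the path at B3LYP-D3(BJ)/def2-SVP in the gas phase came out exactly right, which counts as a hit.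

B: Is there any halt on the way?

A: On the shape of the path: the blind forecast that the path would run in one stage holds: the path runs in one stage.

B: Then look at the new bond at the product end of the stretch.

A: By the calculation, 99% into the stretch of the path in which the bonds change, the electronic energy at B3LYP-D3(BJ)/def2-SVP in the gas phase stands at 34.0 kcal/mol above the minimum at the reactant end of the path; N1-C4 is 1.58 Å long (bond order 0.83).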